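`O=[S@:3]1[CH2:5][CH:8]=[CH:2][C@H:9](c2ncco2)[O:7]1>>O=[S:3]=[O:7].c1coc(/[CH:9]=[CH:2]/[CH:8]=[CH2:5])n1`

`O=[N+]([O-])c1cccc([C@H:9]2[CH:2]=[CH:8][CH2:5][S@:3](=O)[O:7]2)c1>>O=[N+]([O-])c1cccc(/[CH:9]=[CH:2]/[CH:8]=[CH2:5])c1.O=[S:3]=[O:7]`

Read from left to right, both reactions drawn here are of one class: each is a retro-hetero-Diels-Alder loss of sulfur dioxide from a sultine to a diene.

One change separates the two structures: the group on C9. In the oxazol-2-yl member, C9 carries a five-membered oxazole ring with one nitrogen and one oxygen, joined through the ring carbon that stands between those two heteroatoms. In the 3-nitrophenyl member, C9 carries a benzene ring with a nitro group meta to the point of attachment. Both members share the rest of the drawing. Each reactant is a six-membered ring running S3, C5, C8, C2, C9, O7 and back to S3, with a C8-C2 double bond, a methylene at C5 and a second oxygen doubly bonded to S3, outside the ring. C9 carries one hydrogen besides its group, and both C9 and S3 are stereocentres as drawn.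

In both reactions two bonds break, C5-S3 and C9-O7, and no pair of atoms that starts apart ends up bonded. C5-C8 rises to a double bond, C2-C9 rises to a double bond, C8-C2 drops to a single bond, and O7-S3 rises to a double bond. The changed group sits directly on a reacting atom: C9 is one end of the C9-O7 bond that breaks, and it also belongs to the new C2-C9 double bond. The products are sulfur dioxide, made of S3, O7 and the outer oxygen, and an open-chain diene with a methylene end at C5, the changed group on C9 and a C2-C9 double bond drawn trans.

The geometries come from the gas phase for both media; which barrier is the lower is said only for gaps over 1.0 kcal/mol; either member's barrier starts from the reactant at its lowest located minimum; the numbers compared are electronic energies at B3LYP-D3(BJ)/def2-SVP.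

The oxazol-2-yl member's barrier stands at 14.0 kcal/mol and the 3-nitrophenyl member's at 15.9 kcal/mol in the gas phase: the two lie 1.9 kcal/mol apart, and the oxazol-2-yl member has the lower barrier.

The oxazol-2-yl member comes to a barrier of 13.9 kcal/mol in a conductor-like polarizable continuum model of toluene, the 3-nitrophenyl member to one of 15.9 kcal/mol; the gap is 2.0 kcal/mol, and the lower barrier is the oxazol-2-yl member's.

Going from the gas phase to the conductor-like model of toluene, the barrier of the oxazol-2-yl member moves by -0.1 kcal/mol, that of the 3-nitrophenyl member by 0.0 kcal/mol; the gap between the two, counted as the 3-nitrophenyl member's barrier less the oxazol-2-yl member's, changes from +1.9 kcal/mol to +2.0 kcal/mol, by 0.1 kcal/mol.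

For the 240 pairs counted in this class, which 221 reactions make up, a single barrier moves by a median of 0.3 kcal/mol, the gap of a pair by a median of 0.2 kcal/mol, signs left aside; eight of ten gaps stay within 0.4 kcal/mol; where the gap is called in the gas phase, in 117 pairs, the order holds in the conductor-like model of toluene in 112, turns in none and is too close to call in 5; this pair is among those counted.

As for a further pair of this class, carry the gap over from the gas phase to the conductor-like model of toluene unchanged and allow 0.4 kcal/mol, which covers eight cases of ten; a barrier by itself moves by 0.3 kcal/mol in the median, more than a gap (0.2 kcal/mol) but less than twice as far; none of these numbers says how accurate the continuum model is.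

This pair's gap moves by 0.1 kcal/mol, within the allowance of 0.4 kcal/mol; the pair's order holds: the oxazol-2-yl member has the lower barrier in the gas phase and in the conductor-like model of toluene.

How often such an estimate holds was counted on some computed cases of the class; for further cases it may hold less often.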